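`CC(C)/[CH:3]=[S+:5]/[O-:7].C1CC1[CH:2]=[CH2:4]>>CC(C)[C@@H:3]1[S:5][O:7][C@H:2](C2CC2)[CH2:4]1`

`CC(C)/[CH:3]=[S+:5]/[O-:7].Fc1ccccc1[CH:2]=[CH2:4]>>CC(C)[C@@H:3]1[S:5][O:7][C@H:2](c2ccccc2F)[CH2:4]1`

One class holds both reactions shown: taken from left to right as drawn, either one is a 1,3-dipolar cycloaddition of a sulfine (a thiocarbonyl oxide) to an alkene.

The cyclopropyl member and the 2-fluorophenyl member differ in one group, the group on C2. On the left-hand side of each reaction stand two separate molecules. One is the same sulfine in both members, with an isopropyl group on C3, a C3-S5 double bond, a formal positive charge on S5 and a formal negative charge on O7. The other is a terminal alkene with a C2-C4 double bond, in which C4 is the methylene end and C2 bears the group that varies. On the right-hand side of each reaction stands one molecule, built around a five-membered ring that runs C3, S5, O7, C2, C4 and back to C3. Two bonds form, C3-C4 and O7-C2. C3-S5 drops to a single bond, and C4-C2 drops to a single bond. The formal charges on S5 and O7 are gone. In the cyclopropyl member, one carbon of the three-membered ring is bonded directly to C2 on both sides, which places the group on an atom whose bonds change. In the 2-fluorophenyl member, one carbon of the benzene ring is bonded directly to C2 on both sides, and the fluorine stands further off, on the neighbouring ring carbon, three bonds from C2.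

The four numbers rest on the structures optimised at B3LYP-D3(BJ)/def2-SVP, on which the harmonic frequencies are computed at the same level; a difference of 1.0 kcal/mol or less is too close to call; above that, the lower reaction energy is the more negative or less positive one; a reaction energy is, for both members, the difference between the separate, relaxed molecules of the two sides, left-hand side subtracted from right-hand side; the reaction energies compared come from the single level B3LYP-D3(BJ)/def2-SVP, for the gas phase; free energy is meant at 298.15 K, with each molecule as an ideal gas at 1 atm; where two molecules become one, the free motion of two is traded for vibration in one, and the entropy so lost puts the reaction energy in free energy above the electronic one.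

The reaction energies in electronic energy are -45.9 kcal/mol (the cyclopropyl member) and -44.4 kcal/mol (the 2-fluorophenyl member): a difference of 1.5 kcal/mol, and the cyclopropyl member lies lower.

In free energy, -27.5 kcal/mol is computed as the reaction energy of the cyclopropyl member, -25.4 kcal/mol as that of the 2-fluorophenyl member; the two differ by 2.1 kcal/mol, with the cyclopropyl member the lower.

The 2-fluorophenyl member's reaction energy less the cyclopropyl member's equals the energy of an exchange on paper, in which the 2-fluorophenyl member's reaction runs forwards and the cyclopropyl member's backwards.

From electronic energy to free energy, +18.4 kcal/mol is the shift of the cyclopropyl member's reaction energy and +19.0 kcal/mol that of the 2-fluorophenyl member's; the difference reads +1.5 kcal/mol in electronic energy and +2.1 kcal/mol in free energy and so changes by 0.6 kcal/mol.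

For 480 pairs from 376 reactions of the class, by size, reaction energies shift by 18.6 kcal/mol in the median and differences change by 0.5 kcal/mol; eight in ten differences change by no more than 1.0 kcal/mol; a lower member is named in electronic energy in 374 pairs; in free energy that member stays lower in 337, gives way in none, and the call is too close in 37; that count includes this pair.

Looking ahead to the next pair of this class, take the difference in free energy to be its value in electronic energy: within 1.0 kcal/mol of that value eight times out of ten; the ranking is kept in 337 of 374 ranked pairs; one reaction energy alone shifts by 18.6 kcal/mol in the median, at least double the 0.5 kcal/mol of a difference; agreement between the two settings is counted; the accuracy of the harmonic treatment is a separate matter.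

This pair: a change of 0.6 kcal/mol in the difference, within the 1.0 kcal/mol that covers eight pairs in ten; in electronic energy as in free energy, the lower reaction energy belongs to the cyclopropyl member.

How often such an estimate holds was counted on some computed cases of the class; for further cases it may hold less often.

The def2-SVP basis is too small for the bonds of oxidised sulfur. With the geometries unchanged, a better level, ωB97M-V/def2-TZVP, gives electronic reaction energies of -37.3 kcal/mol for the cyclopropyl member and -36.7 kcal/mol for the 2-fluorophenyl member.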